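`F[C:2][Cl:4].C[SiH:8](C)C1CCCC1`

The bonds to be made and broken, C2-Si8, C2-H8 and Si8-H8, are read off the reaction as drawn: `F[C:2][Cl:4].C[SiH:8](C)C1CCCC1>>C[Si:8](C)(C1CCCC1)[C@H:2](F)[Cl:4]`.

As drawn, from left to right, this step is an insertion of a singlet carbene into the Si-H bond of a hydrosilane.

What are the two molecules on the left? One is `F[C:2][Cl:4]`, chlorofluorocarbene, whose carbon C2 has two bonds as drawn and carries no formal charge. The other is `C[SiH:8](C)C1CCCC1`, cyclopentyldimethylsilane, in which H8 is the one hydrogen on Si8.

What stands on the right? One molecule, `C[Si](C)(C1CCCC1)[C@H](F)Cl`, which holds every atom of both molecules on the left. It is a silane with a chlorofluoromethyl group on silicon.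

Which bonds differ between the two sides? C2-Si8 forms, and this new bond joins the two molecules. C2-H8 forms as well. Si8-H8 breaks. Two bonds form and one breaks, and H8 is bonded to Si8 on the left and to C2 on the right.

What surrounds the reacting atoms in the product? Si8 carries C2, two methyl groups and a ring of five carbons. C2 carries Si8, the former H8, fluorine and Cl4, four different partners, and it is drawn with one definite configuration. The left side has no stereocentre at C2, since that carbon has only two bonds there.

Energies, geometries and harmonic frequencies alike come from B3LYP-D3(BJ)/def2-SVP, gas phase; the two reaction energies told here are taken between the separate, relaxed molecules of the two sides, as the product side's energy less the reactant side's; the class is one in which two molecules become one; each species counts as an ideal gas at 1 atm, 298.15 K; what is called the entropy term is minus the temperature times the change of entropy: plus where entropy is lost, minus where it is gained.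

The correction of this step is +16.2 kcal/mol: its reaction energy is -75.8 kcal/mol in electronic energy and -59.6 kcal/mol in free energy.

+11.8 kcal/mol is the entropy term by itself: two freely moving molecules have become one, which trades translation and rotation for vibration; zero-point energy and thermal enthalpy account for the other +4.4 kcal/mol of the correction.

Class aside, over 30,148 computed steps in which two molecules become one, none larger than 28 non-hydrogen atoms, the median correction is +18.1 kcal/mol, four in five from +16.0 kcal/mol to +19.8 kcal/mol; for a similar step of a class not counted here the rule by the count of molecules says: add 18.1 kcal/mol to its electronic reaction energy; margin 2.1 kcal/mol. That count is mostly of cycloadditions, though, and a whole class of any kind can lie outside its margin, often at about 15 kcal/mol.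

Within the class, over 41 counted steps, the correction has its median at +16.6 kcal/mol; +15.4 kcal/mol to +18.3 kcal/mol holds four of five; the step told here stands inside that range.

The reaction energy in free energy of a further step of this class is estimated as its electronic reaction energy plus 16.6 kcal/mol, the margin being 1.7 kcal/mol (how far that range reaches from its median: at least four in five of the counted steps stay within that margin); such a margin covers the correction alone and says nothing of how accurate either reaction energy is.

The rule by the count of molecules, worked on this step, gives -57.7 kcal/mol where the calculation has -59.6 kcal/mol: 1.9 kcal/mol apart, inside that rule's margin of 2.1 kcal/mol.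

With the class known, -75.8 kcal/mol plus 16.6 kcal/mol comes to -59.2 kcal/mol, which leaves 0.4 kcal/mol to the computed -59.6 kcal/mol, inside the class's margin of 1.7 kcal/mol; on this step the class's rule is the closer of the two.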